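Which bonds have to be made and which broken in `N[CH:4]=[O:9].NC(N)[CH3:2]>>NC(N)[CH2:2][CH:4](N)[OH:9]`? C4-C2 and O9-H2 form, C2-H2 breaks, and C4-O9 drops to a single bond, all in the same step. Steps of two public data sets, computed anew, with the same pattern of forming, breaking and order-changing bonds between the same elements make up its class.

Now let us go through the step molecule by molecule, and you read along on the structures. The partner with the carbonyl group is formamide, `N[CH:4]=[O:9]`. Its carbon, C4, carries one hydrogen, one amino group and the double bond to O9. What is the other molecule? It is `[CH3:2]C(N)N`, a chain of two carbons: one bears two amino groups and a hydrogen, and the other, C2, is a methyl carbon. One of the three hydrogens on C2 is H2, the atom that changes partners.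

What else sits at the reacting atoms? C2 keeps two further hydrogens and its carbon neighbour with the two amino groups. None of the three amino groups has a bond on our list of changes. Every atom is neutral as drawn, and neither molecule contains a ring.

Which atoms do you have to watch, then? There are four: C4, O9, H2 and C2. At the saddle point, these reacting atoms form a ring of four atoms.

And what is new in the product, `NC(N)[CH2:2][CH:4](N)[OH:9]`? The C4-C2 bond joins the two molecules into a chain of three carbons, C2 is now a methylene group, and C4 bears a hydrogen, an amino group and a hydroxyl group made of O9 and the former H2.

The geometries come from B3LYP-D3(BJ)/def2-SVP; the barriers, electronic energies in the gas phase, count from the separated molecules. This step's barrier reads 78.1 kcal/mol at M06-2X/def2-TZVP and 78.2 kcal/mol at ωB97M-V/def2-TZVP, a move by +0.1 kcal/mol. Its class, 89 steps computed alike, has a median of +0.6 kcal/mol for that change, with eight of ten from -0.9 kcal/mol to +1.2 kcal/mol: this step lies inside that span. For a next step of this class computed alike: add the class's median to the barrier at M06-2X/def2-TZVP and allow for 1.5 kcal/mol: in eight of ten or more of these steps the sum lay that near the barrier at ωB97M-V/def2-TZVP. For this step too the sum came within the allowance: 78.7 kcal/mol, 0.5 kcal/mol from its barrier at ωB97M-V/def2-TZVP; taken as it is, the barrier at M06-2X/def2-TZVP misses that at ωB97M-V/def2-TZVP by 0.1 kcal/mol; this step is one of the 89 steps counted.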